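`O=C(C(F)(F)F)[C:2]1=[CH:4][C@H:3]2O[C@@H:7]1[CH:8]=[CH:5]2`

What has to happen to the bonds C3-C5 and C7-C8 in `O=C(C(F)(F)F)[C:2]1=[CH:4][C@H:3]2O[C@@H:7]1[CH:8]=[CH:5]2>>O=C(C(F)(F)F)[c:2]1[cH:4][cH:3]o[cH:7]1.[CH:5]#[CH:8]`, and which molecules stand on each side of the arrow?

The step drawn here, read from left to right, is a retro-Diels-Alder loss of an alkyne from a 7-oxanorbornadiene to a furan.

C3-C5 breaks and C7-C8 breaks, and these are the two bonds lost; no bond appears between atoms that were apart in the reactant. The left side holds one molecule, `O=C([C:2]1=[CH:4][C@@H:3]2[CH:5]=[CH:8][C@H:7]1O2)C(F)(F)F`: a six-membered carbon ring spanned by a one-atom oxygen bridge, with two carbon-carbon double bonds in the ring. C3 and C7 are the bridgehead carbons that carry the oxygen, and each bears one hydrogen. C5 and C8 are the carbons of the unsubstituted double bond, each bearing one hydrogen. C2 and C4 are the carbons of the other double bond; C2 bears the trifluoroacetyl group and C4 bears one hydrogen. The right side holds two molecules. One is `O=C([c:2]1[cH:4][cH:3]o[cH:7]1)C(F)(F)F`, a furan, whose five-membered ring consists of four carbons and one oxygen. The other is `[CH:5]#[CH:8]`, acetylene. In the furan, the trifluoroacetyl group stands on C2. C8-C5, a double bond on the left, rises to the triple bond of acetylene. C4-C2 drops to a single bond. C3-C4 rises to a double bond, and C2-C7 rises to a double bond.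

Throughout this class one molecule becomes two; geometries, harmonic frequencies and energies are all computed at B3LYP-D3(BJ)/def2-SVP in the gas phase; a reaction energy here is the product side's energy less the reactant side's, taken between the separate, relaxed molecules of the two sides. This step's reaction energy: 14.4 kcal/mol in electronic energy, 10.2 kcal/mol with zero-point energy; the correction is -4.2 kcal/mol. Every vibration keeps some energy even at absolute zero, its zero-point energy; two molecules made from one have fewer vibrations together than the one had. Across all classes, over 8,144 computed steps in which one molecule becomes two (none larger than 24 non-hydrogen atoms), the corrections have their median at -3.8 kcal/mol; -5.0 kcal/mol to -2.4 kcal/mol holds four in five; so a step of no known class is estimated by its electronic reaction energy less 3.8 kcal/mol, with 1.4 kcal/mol as the margin. For the 242 steps counted in this class alone the correction has a median of -3.8 kcal/mol and spans -4.4 kcal/mol to -3.0 kcal/mol in four cases of five; the step told here stands inside that range. The class's rule gives a further step's reaction energy with zero-point energy as its electronic reaction energy less 3.8 kcal/mol, give or take 0.8 kcal/mol (how far that range reaches from its median); it is the correction's spread that the margin measures: how accurate the reaction energy is at this level is another matter. This step by the coarser rule: 10.6 kcal/mol, against 10.2 kcal/mol from the calculation, a gap of 0.4 kcal/mol, inside that rule's margin of 1.4 kcal/mol. The class's rule on this step: 14.4 kcal/mol less 3.8 kcal/mol gives 10.6 kcal/mol, 0.4 kcal/mol from the computed 10.2 kcal/mol, inside the class's margin of 0.8 kcal/mol; of the two rules neither lands nearer.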